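In `C/[N+:9]([CH2-:4])=[CH:6]\[C:7](C)=O` an acetyl group sits on C6, a methyl group sits on N9, and C4 is a methylene end. N9 bears a formal positive charge and C4 a formal negative one. In `C[C:2]#[C:3]c1ccco1` a methyl group sits on C2 and a furan ring sits on C3, the two ends of a triple bond. The reaction as drawn is `C/[N+:9]([CH2-:4])=[CH:6]\[C:7](C)=O.C[C:2]#[C:3]c1ccco1>>C[N:9]1[CH2:4][C:2](C)=[C:3](c2ccco2)[C@H:6]1[C:7](C)=O`: C6-C3 forms and C4-C2 forms in the same step. The second member keeps all of this but one group. Its partner `C=C/[CH:6]=[N+:9](\C)[CH2-:4]` has a vinyl group on C6 in place of the acetyl group. C6 gains a bond, and the changed group stands directly on it.

What should that change do? The forecaster reasoned that the acetyl group would conjugate strongly with the carbanionic end of this partner and would spread charge onto the carbonyl oxygen. That should lower the resting energy of the partner and pull its donor orbital down. The acetyl partner would then be a weaker nucleophile and would have more stabilisation to give up on the way to C6-C3. The forecaster expected the vinyl group to extend the conjugation at C6 as a neutral group and to raise the donor orbital. A vinyl partner should therefore be stabilised only weakly and should meet the alkyne with a better orbital match. The forecaster concluded that this electronic difference would decide the matter. The forecaster expected the vinyl member to have the lower barrier, and it guessed a size for the gap between the two.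

Unless the sentence names something else, read every energy as electronic energy at ωB97M-V/def2-TZVP on geometries from B3LYP-D3(BJ)/def2-SVP in the gas phase and every barrier as measured from the separated molecules. The blind forecast that the vinyl member would have the lower barrier holds: the barrier in electronic energy above the separated molecules at ωB97M-V/def2-TZVP//B3LYP-D3(BJ)/def2-SVP in the gas phase for the vinyl member, 1.0 kcal/mol, is lower than that for the acetyl member, 4.9 kcal/mol. On the size of the gap, the blind forecast of 2.5 kcal/mol for the gap by which the vinyl member would lie below the other, both barriers taken in electronic energy above the separated molecules at ωB97M-V/def2-TZVP//B3LYP-D3(BJ)/def2-SVP in the gas phase, came out 1.4 kcal/mol too small, which counts as a hit.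

Going from the acetyl group to the vinyl group on C6, the barrier in electronic energy above the separated molecules at ωB97M-V/def2-TZVP//B3LYP-D3(BJ)/def2-SVP in the gas phase of the vinyl member lies 3.9 kcal/mol below that of the acetyl member.

What is the transition state like in each member? For the charges and bond orders that come next, bond orders are Wiberg bond orders in the IAO basis and charges are IAO charges, at B3LYP-D3(BJ)/def2-SVP. On its place along the path, the transition state is early in both members. Progress at that point is the next question, and here the two members are about the same in the mean share of their change in bond order that the two forming bonds have made, the charge on C3 and the charge on C2, all at the transition state.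

Next, how evenly do C6-C3 and C4-C2 form? The calculation finds that the synchronicity at the transition state of the vinyl member, 0.61, is smaller than that at the transition state of the acetyl member, 0.69.

Where does each step end? At the product end, the reaction energy in electronic energy between the separate, relaxed molecules of the two sides at ωB97M-V/def2-TZVP//B3LYP-D3(BJ)/def2-SVP in the gas phase for the vinyl member, -83.9 kcal/mol, is lower than that for the acetyl member, -76.6 kcal/mol. What do the barriers look like at the geometry's own level? There, the barrier in electronic energy above the separated molecules at B3LYP-D3(BJ)/def2-SVP in the gas phase for the vinyl member, -2.7 kcal/mol, is lower than that for the acetyl member, 0.9 kcal/mol.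

That leaves the two atoms at the ends of the partner that carries the changed group. At C6 itself, the charge on C6 at the transition state of the acetyl member, -0.18 e, is more negative than that at the transition state of the vinyl member, -0.10 e. At C4, the methylene end on the other side of N9, the charge on C4 at the transition state of the vinyl member, -0.27 e, is more negative than that at the transition state of the acetyl member, -0.22 e.

Does the charge on C4 go along with the barrier here?

In this pair the lower barrier in electronic energy above the separated molecules at ωB97M-V/def2-TZVP//B3LYP-D3(BJ)/def2-SVP in the gas phase goes with the more negative charge on C4 at the transition state.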